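What does the barrier of this step come to in two kinds of calculation, and what do I allow for on a next step of its class?

Good question, and we begin with the groups on the reacting atoms in the reaction as drawn, `C[C:2]#[N+:7][C-:5](c1cccc(C#N)c1)[CH:6]=[CH2:4]>>C[C:2]1=[N:7][C:5](c2cccc(C#N)c2)=[CH:6][CH2:4]1`. C2 carries a methyl group and is joined by a triple bond to N7. N7 bears the formal positive charge and has C5 as its second neighbour. C5 bears the formal negative charge and carries two carbon groups: a phenyl ring with a cyano group in the meta position, and a vinyl group made up of C6 and C4. C6 holds one hydrogen, and C4, the methylene end of that vinyl group, holds two. In the reactant, C5 and C6 share a single bond, and C6 and C4 share a double bond. The step drawn here, read from left to right, is a 1,5-electrocyclisation of a C-vinyl nitrile ylide.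

Now read along the chain from C2: N7, C5, C6, C4. That is five atoms in a row, with C2 and C4 at its two ends, and these two atoms share no bond in the reactant. One bond forms, C2-C4, and none breaks. In the same step C6-C4 drops to a single bond and C5-C6 rises to a double bond. C2-N7, a triple bond in the reactant, is drawn as a double bond in the product. The methyl group, the phenyl ring and its cyano group stand outside these changes. The product `C[C:2]1=[N:7][C:5](c2cccc(C#N)c2)=[CH:6][CH2:4]1` is a neutral five-membered ring of four carbons and one nitrogen, with C4 as its methylene member, the methyl group on C2 and the substituted phenyl ring on C5.

On geometries from B3LYP-D3(BJ)/def2-SVP throughout: electronic energies in the gas phase, with barriers from the reactant at its lowest located minimum. This step's barrier is 11.6 kcal/mol at M06-2X/def2-TZVP and 8.8 kcal/mol at ωB97M-V/def2-TZVP: it moves by -2.8 kcal/mol. Its class, 39 steps computed alike, has a median of -2.8 kcal/mol for that change, with eight of ten from -3.2 kcal/mol to -2.6 kcal/mol: this step lies inside that span. For a next step of this class computed alike: add the class's median to the barrier at M06-2X/def2-TZVP and allow for 0.4 kcal/mol: in eight of ten or more of these steps the sum lay that near the barrier at ωB97M-V/def2-TZVP. For this step too the sum came within the allowance: 8.8 kcal/mol, 0.0 kcal/mol from its barrier at ωB97M-V/def2-TZVP; taken as it is, the barrier at M06-2X/def2-TZVP misses that at ωB97M-V/def2-TZVP by 2.8 kcal/mol; this step is itself among the 39 steps counted.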